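`C[C:3](=[O:5])[C:7](C(F)F)=[C:9]=[O:1].CO[C:2]#[CH:10]>>CO[c:2]1[o:5][c:3](C)[c:7](C(F)F)[c:9](=[O:1])[cH:10]1`

`C[C:3](=[O:5])[C:7](c1cccnc1)=[C:9]=[O:1].CO[C:2]#[CH:10]>>CO[c:2]1[o:5][c:3](C)[c:7](-c2cccnc2)[c:9](=[O:1])[cH:10]1`

As drawn, from left to right, either reaction is a [4+2] cycloaddition of an alpha-oxoketene with an alkyne to a 4H-pyran-4-one.

The difluoromethyl member and the 3-pyridyl member share one alkyne, methoxyacetylene, and one reacting frame in the ketene partner. In the alkyne, C2 carries the methoxy group and C10 is the terminal carbon with its hydrogen. The ketene partner holds an acetyl group, whose carbonyl carbon C3 bears O5 and a methyl group; C3 is bonded to C7, and C7 to the ketene carbon C9, which carries O1. The four atoms O5, C3, C7 and C9 make up the chain that takes up the alkyne. Two bonds form in each reaction: O5-C2 and C9-C10. No bond between these atoms breaks. In the same step C3-C7 rises to a double bond, O5-C3 and C7-C9 each drop to a single bond, and the triple bond C2-C10 becomes a double bond. The one group that is changed stands on C7: a difluoromethyl group in the difluoromethyl member, a 3-pyridyl group in the 3-pyridyl member. C7 forms no new bond itself; it is an inner atom of the chain, next to C9, an atom that gains the new bond to C10. Each product holds a six-membered ring with one oxygen atom. The ring runs through O5, C2, C10, C9, C7 and C3, with the methoxy group on C2, O1 on C9, the changed group on C7 and the methyl group on C3.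

A gap is called only where it is larger than 1.0 kcal/mol; one set of geometries, from B3LYP-D3(BJ)/def2-SVP, serves both kinds of energy, and the harmonic frequencies come from there too; the two barriers have one kind of zero: the separated molecules; the numbers compared are barriers at B3LYP-D3(BJ)/def2-SVP in the gas phase; a free energy here means 298.15 K and an ideal gas at 1 atm for every molecule; the free energy, unlike the electronic energy, counts that two separate molecules give up free motion to reach one saddle point.

The difluoromethyl member comes to a barrier of 2.8 kcal/mol in electronic energy, the 3-pyridyl member to one of 5.6 kcal/mol; the gap is 2.8 kcal/mol, and the lower barrier is the difluoromethyl member's.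

The barriers in free energy are 18.3 kcal/mol for the difluoromethyl member and 18.6 kcal/mol for the 3-pyridyl member: the two lie 0.3 kcal/mol apart, too close to call.

From electronic energy to free energy the difluoromethyl member's barrier moves by +15.5 kcal/mol and the 3-pyridyl member's by +13.0 kcal/mol; the 3-pyridyl member's barrier less the difluoromethyl member's makes a gap of +2.8 kcal/mol before the change and of +0.3 kcal/mol after, a move of 2.5 kcal/mol.

For the 299 pairs counted in this class, which 216 reactions make up, 12.7 kcal/mol is the median size of a barrier's move and 0.5 kcal/mol that of a gap's; eight of ten gaps move by 0.8 kcal/mol or less; where the gap is called in electronic energy, in 196 pairs, the order holds in free energy in 170, turns in none and is too close to call in 26; this pair is among those counted.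

Where a further pair of the class comes in, the gap in electronic energy carries over to free energy as it is, within 0.8 kcal/mol in eight cases of ten; against a gap's 0.5 kcal/mol, a barrier's own median move is 12.7 kcal/mol: twice as much or more; none of these numbers says how accurate the harmonic treatment is.

This pair's gap moves by 2.5 kcal/mol, beyond the 0.8 kcal/mol that eight of ten keep; the pair's order, called in electronic energy, comes too close to call in free energy.

How often such an estimate holds was counted on some computed cases of the class; for further cases it may hold less often.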